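`[BH3-:9][NH3+:8].C1COC([C:6](C2CC2)=[O:1])O1`

I start with what is drawn. The first partner has boron B9 bonded straight to nitrogen N8. B9 carries a formal minus charge and three hydrogens, and H9 is one of them. N8 carries a formal plus charge and three hydrogens, and H8 is one of them. The second partner is a ketone. C6 is its carbonyl carbon and O1 is its oxygen. Two rings flank the carbonyl group. One is a cyclopropyl group with three carbons. The other has five members, two oxygens and three carbons, and it is attached through the carbon between the two oxygens.

Now I write the step out: `[BH3-:9][NH3+:8].C1COC([C:6](C2CC2)=[O:1])O1>>[BH2:9][NH2:8].C1COC([C@@H:6](C2CC2)[OH:1])O1`

The step drawn here, read from left to right, is a transfer of two hydrogens from an amine borane to a carbonyl group.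

I read the changes off the two sides. H8 leaves N8 and ends on O1. H9 leaves B9 and ends on C6. So two bonds form, H8-O1 and H9-C6. Two bonds break, H8-N8 and B9-H9. C6-O1 drops to a single bond. B9 and N8 stay bonded to each other in the drawing, and on the right they carry no formal charge. The left partner loses two hydrogens and the right partner takes up both. The cyclopropyl group and the five-membered ring appear unchanged on the right. I commit to that reading and keep the four labels in view.

Now I need energies and bond orders. What follows is electronic energy at B3LYP-D3(BJ)/def2-SVP in the gas phase wherever nothing else is named, with each barrier counted from the complex of the two partners. By bond order is meant the Wiberg bond order in the IAO basis, by charge the IAO charge.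

I walk the path from the reactant end. Where does the transition state lie? The transition state comes at 49% of the stretch of the path in which the bonds change. How far have the bond changes come there? Judged by how far the bond changes have come at the transition state, 41% on average (under 40% early, over 60% late), the transition state is central; the per cent of the stretch says where it lies on the way, which is another measure. The path runs in one stage.

I stop at the saddle point and look at H8 and H9, each between its two neighbours. At 49% of the stretch of the path in which the bonds change the electronic energy at B3LYP-D3(BJ)/def2-SVP in the gas phase is 12.1 kcal/mol above the complex of the two partners, with H8-O1 at 1.36 Å (bond order 0.30), H9-C6 at 1.38 Å (0.42), H8-N8 at 1.15 Å (0.59), B9-H9 at 1.37 Å (0.51).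

How high is the barrier? The climb comes out as a barrier of 12.1 kcal/mol in electronic energy above the complex of the two partners at B3LYP-D3(BJ)/def2-SVP in the gas phase. Beside it stands a barrier of 14.9 kcal/mol in electronic energy above the complex of the two partners at ωB97M-V/def2-TZVP//B3LYP-D3(BJ)/def2-SVP in the gas phase.

I follow H8 and H9 on toward O1 and C6. At 99% of the stretch of the path in which the bonds change the electronic energy at B3LYP-D3(BJ)/def2-SVP in the gas phase is 6.7 kcal/mol below the complex of the two partners, with H8-O1 at 0.97 Å (bond order 0.80), H9-C6 at 1.11 Å (0.85), H8-N8 at 1.93 Å (0.07), B9-H9 at 1.87 Å (0.08).

At 99% of that stretch the path is not yet at its end: the energy there lies 8.8 kcal/mol above the minimum at the product end of the path. The whole step has a reaction energy in electronic energy between the minima at the two ends of the path at B3LYP-D3(BJ)/def2-SVP in the gas phase that comes to -15.5 kcal/mol.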